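The enolate `C/[CH:1]=[C:5](/C)[O:8][B:9](C)C` has a methyl group and a hydrogen on C1. Next to it, C5 bears another methyl group and the oxygen O8, and O8 is joined to the boron B9, which carries two methyl groups of its own. The aldehyde `[O:4]=[CH:6]CF` has a fluoromethyl group and a hydrogen on its carbonyl carbon C6, and O4 is the carbonyl oxygen. Put side by side, the two partners and their product read `C/[CH:1]=[C:5](/C)[O:8][B:9](C)C.FC[CH:6]=[O:4]>>C[C@H:1]([C:5](C)=[O:8])[C@@H:6](CF)[O:4][B:9](C)C`.

Comparing the two sides of the drawing, C1-C6 forms, B9-O4 forms and O8-B9 breaks. C5-O8 rises to a double bond, C1-C5 drops to a single bond and O4-C6 drops to a single bond. The step drawn here, read from left to right, is an aldol addition of a boron enolate to an aldehyde over a ring of six in which boron passes from the enolate's oxygen to the aldehyde's.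

The saddle point and the minima on both sides were optimised at B3LYP-D3(BJ)/def2-SVP in gas phase. At that saddle point the six reacting atoms C1, C5, O8, B9, O4 and C6 lie in a chair. Every other level in this account is a single point on those same structures. How high is the barrier for this step at each level? How far apart do the levels put it? And what does the reaction energy come to?

Unless something else is named, an energy here is an electronic energy at B3LYP-D3(BJ)/def2-SVP in the gas phase, and a barrier is counted from the separated molecules. Start with the level that changes the basis set alone: in electronic energy in the gas phase, the change from B3LYP-D3(BJ)/def2-SVP to B3LYP-D3(BJ)/6-31G(d)//B3LYP-D3(BJ)/def2-SVP raises the barrier, counted from the separated molecules, by 1.4 kcal/mol. Then comes the level with a new functional and a new basis set: in electronic energy in the gas phase, the change from B3LYP-D3(BJ)/def2-SVP to ωB97X-D/6-311+G(d,p)//B3LYP-D3(BJ)/def2-SVP raises the barrier, counted from the separated molecules, by 5.5 kcal/mol.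

What are the barriers themselves? For this pair of molecules, keeping the structures of the saddle point and of the minima on both sides as B3LYP-D3(BJ)/def2-SVP gave them, the barrier in electronic energy above the separated molecules in the gas phase is 1.7 kcal/mol at B3LYP-D3(BJ)/def2-SVP, 3.1 kcal/mol at B3LYP-D3(BJ)/6-31G(d) and 7.2 kcal/mol at ωB97X-D/6-311+G(d,p).

The two partners also meet in a complex on the way in, and that offers a second starting point for the count. The climb from there comes out as a barrier of 11.1 kcal/mol in electronic energy above the complex of the two partners at B3LYP-D3(BJ)/def2-SVP in the gas phase. Counted from the complex of the two partners the barrier in electronic energy at B3LYP-D3(BJ)/def2-SVP in the gas phase is 9.4 kcal/mol higher than counted from the separated molecules. The depth of the complex is no sharp number here: in a double-zeta basis close partners borrow each other's basis functions, and that lowers both the complex and the transition state by a few kcal/mol against the separated molecules.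

Now the whole step from left to right. On the structures as optimised, the calculation arrives at a reaction energy in electronic energy between the separate, relaxed molecules of the two sides at B3LYP-D3(BJ)/def2-SVP in the gas phase that comes to -33.1 kcal/mol. The level with the new basis set alone puts down a reaction energy in electronic energy between the separate, relaxed molecules of the two sides at B3LYP-D3(BJ)/6-31G(d)//B3LYP-D3(BJ)/def2-SVP in the gas phase that comes to -32.9 kcal/mol. The level with the new functional and new basis set has a reaction energy in electronic energy between the separate, relaxed molecules of the two sides at ωB97X-D/6-311+G(d,p)//B3LYP-D3(BJ)/def2-SVP in the gas phase that comes to -31.8 kcal/mol.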